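`[H]/N=[C:4](\[N:2]=[C:3](\N)O)[CH2:5]O>>N=[C:4]=[N:2][C:3](N)(O)[CH2:5]O` Which has come furthest at the transition state: the old bond from the hydroxymethyl carbon to the imine carbon, or the new bond from that carbon to the carbon bearing the amino and hydroxyl groups? As drawn, the reactant is a chain in which an imine carbon with a hydroxymethyl group is joined through nitrogen to that amino- and hydroxyl-bearing carbon. C5-C3 forms and C5-C4 breaks.

In the order reactant end of the path, transition state, product end, the bonds that change have these Wiberg orders (IAO basis, at B3LYP-D3(BJ)/def2-SVP): C5-C3 0.01, 0.35, 0.94; C5-C4 0.97, 0.28, 0.01; C4-N2 1.15, 1.56, 1.89; C3-N2 1.57, 1.02, 0.90. For the migrating hydroxymethyl group, whose carbon is C5, at the transition state C5-C4, which breaks, has gone through 72% of its change in bond order, the most among the bonds that form or break, and C5-C3, which forms, through 36%, the least. Over the bonds that form or break (C5-C3 and C5-C4), and not over those that only change their order, the synchronicity at the transition state comes to 0.67; at 1 all of them would have gone through the same share of their change in bond order.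

Again reactant end, transition state, product end of the path: the labelled atoms' IAO charges, at B3LYP-D3(BJ)/def2-SVP, in e: C5 -0.04, -0.19, -0.06; C4 0.26, 0.33, 0.37; N2 -0.43, -0.44, -0.38; C3 0.47, 0.48, 0.42. C5 is the methylene carbon that bears the hydroxyl group and changes its partner from C4 to C3; at the transition state C5 is more negative than at the reactant end of the path, by 0.15 e, and than at the product end, by 0.13 e. Signs left aside, there is more charge on the labelled atoms at the transition state than at the reactant end of the path or at the product end. Added up over the changing bonds that end at one atom, the Wiberg orders at the reactant end of the path, at the transition state and at the product end come to: C5 (C5-C3 and C5-C4): 0.98, 0.63, 0.95, lowest at the transition state. Lowest at the transition state, by 0.10 or more against both ends, in 95, neither lowest nor highest by that much in 5, highest in 0: that is how the sum of the orders of an atom's changing bonds stands in every 100 labelled atoms, in the steps computed for this set as this one was, that have two or more such bonds and are more negative at the transition state than at either end of the path; C5 is among the 95 with the lowest sum at the transition state.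

For the passage of the hydroxymethyl group across the nitrogen bridge N2 the calculation gives a barrier of 85.5 kcal/mol in electronic energy above the minimum at the reactant end of the path at ωB97M-V/def2-TZVP//B3LYP-D3(BJ)/def2-SVP in the gas phase.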